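A: Look at the groups on the reacting atoms in `CC[C:6](=O)[O:3]/[CH:9]=[N:5]/Cc1ccccc1>>CC[C:6](=O)[N:5](Cc1ccccc1)[CH:9]=[O:3]`. C6 carries an ethyl group and a carbonyl oxygen, and O3 links C6 to C9. C9 bears one hydrogen and a double bond to N5, and N5 carries the benzyl group.

B: What must change?

A: N5-C6 forms and O3-C6 breaks, so the acyl group ends up on N5. C9-O3 rises to a double bond and C9-N5 drops to a single bond. As drawn, from left to right, this step is a Mumm rearrangement.

B: What would one expect from the structures alone?

A: The forecaster reasoned that N5 and O3 sit on the same carbon, C9. It pictured the two changes at C6 passing through one cyclic arrangement of N5, C9, O3 and C6 in a single event. The lone pair of N5 would have to approach C6 from an awkward direction, and the forecaster thought that this should make the shift costly.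

B: And the energy of the whole step?

A: The forecaster expected the product to lie below the reactant. It reasoned that a carbon-oxygen double bond should be stronger than a carbon-nitrogen double bond. It reasoned too that amide-type linkages should beat the imidate linkage, and it thought that one nitrogen lone pair shared between two carbonyls should temper this.

B: How high is the climb, then?

A: One convention comes ahead of the numbers: energies are given in electronic energy at ωB97M-V/def2-TZVP//B3LYP-D3(BJ)/def2-SVP in the gas phase and a barrier is counted from the reactant at its lowest located minimum, unless something else is named. The calculation gives a 23.4 kcal/mol barrier at ωB97M-V/def2-TZVP//B3LYP-D3(BJ)/def2-SVP in the gas phase, in electronic energy, above the reactant at its lowest located minimum. The blind forecast of 35.0 kcal/mol for the barrier in electronic energy above the reactant at its lowest located minimum at ωB97M-V/def2-TZVP//B3LYP-D3(BJ)/def2-SVP in the gas phase was 11.6 kcal/mol too high.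

B: Now go through the kinds of energy.

A: With zero-point energy included, the saddle point stands at a 22.9 kcal/mol barrier at ωB97M-V/def2-TZVP//B3LYP-D3(BJ)/def2-SVP in the gas phase, in electronic energy with zero-point energy, above the reactant at its lowest located minimum. Enthalpy brings a 22.4 kcal/mol barrier at ωB97M-V/def2-TZVP//B3LYP-D3(BJ)/def2-SVP in the gas phase, in enthalpy, above the reactant at its lowest located minimum.

B: And what is the free energy of activation?

A: It is the cost of reaching the saddle point with thermal terms included, the quantity that enters a rate expression. The harmonic treatment yields a 25.2 kcal/mol barrier at ωB97M-V/def2-TZVP//B3LYP-D3(BJ)/def2-SVP in the gas phase, in free energy (harmonic, 1 atm), above the reactant at its lowest located minimum.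

B: What about the low modes?

A: Treated after Grimme, they lead to a 24.2 kcal/mol barrier at ωB97M-V/def2-TZVP//B3LYP-D3(BJ)/def2-SVP in the gas phase, in free energy (low modes after Grimme, 1 atm), above the reactant at its lowest located minimum.

B: And the standard state?

A: For that choice the calculation has a 24.2 kcal/mol barrier at ωB97M-V/def2-TZVP//B3LYP-D3(BJ)/def2-SVP in the gas phase, in free energy (low modes after Grimme, 1 M), above the reactant at its lowest located minimum. Its harmonic partner is a 25.2 kcal/mol barrier at ωB97M-V/def2-TZVP//B3LYP-D3(BJ)/def2-SVP in the gas phase, in free energy (harmonic, 1 M), above the reactant at its lowest located minimum.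

B: From where else can the count start?

A: The path has an end point of its own on the reactant side. From that point the calculation finds a 19.3 kcal/mol barrier at ωB97M-V/def2-TZVP//B3LYP-D3(BJ)/def2-SVP in the gas phase, in electronic energy, above the minimum at the reactant end of the path.

B: Where does the step lead?

A: The step ends at a -16.7 kcal/mol reaction energy at ωB97M-V/def2-TZVP//B3LYP-D3(BJ)/def2-SVP in the gas phase, in electronic energy, between the reactant and the product, each at its lowest located minimum. The blind forecast of -14.0 kcal/mol for the reaction energy in electronic energy between the reactant and the product, each at its lowest located minimum at ωB97M-V/def2-TZVP//B3LYP-D3(BJ)/def2-SVP in the gas phase was 2.7 kcal/mol too high. The path itself spans a -19.1 kcal/mol reaction energy at ωB97M-V/def2-TZVP//B3LYP-D3(BJ)/def2-SVP in the gas phase, in electronic energy, between the minima at the two ends of the path. The same path shows a -22.8 kcal/mol reaction energy at B3LYP-D3(BJ)/def2-SVP in the gas phase, in electronic energy, between the minima at the two ends of the path.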